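Notes to self, starting at the reactant end of the path, where every bond is still as drawn on the left: `O=[N+]([O-])c1cccc(-[c:7]2[n:2][n:11][cH:9][n:5][n:10]2)c1.[CH:6]#[CH:8]>>O=[N+]([O-])c1cccc([C@@:7]23[N:2]=[N:11][C@@H:9]([N:5]=[N:10]2)[CH:8]=[CH:6]3)c1`.

As drawn, from left to right, this step is a Diels-Alder reaction of an azine with an alkyne.

Left partner: a six-membered ring of four nitrogens and two carbons, with the atoms in ring order C7, N2, N11, C9, N5, N10. The two ring carbons stand opposite each other. C7 carries a benzene ring with a nitro group in the meta position, and C9 carries a hydrogen. Right partner: the two-carbon alkyne, C6 and C8, with one hydrogen on each.

Now the drawing on the right. Two bonds form, C7-C6 and C9-C8, so the alkyne ends up tied across the ring, from one ring carbon to the one opposite. C7 and C9 each go from three neighbours to four, and they become the bridgeheads of a bicyclic cage with three two-atom bridges: N2 and N11, N5 and N10, C6 and C8. Each bridge holds a double bond as drawn. N2-N11 rises to a double bond, and so does N10-N5. C7-N2, C7-N10, N5-C9 and N11-C9 drop to single bonds. C6-C8 is triple on the left and double on the right. Nothing is drawn as breaking in this step.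

Time for numbers. For everything below, the level is B3LYP-D3(BJ)/def2-SVP in the gas phase, the energies are given in electronic energy and a barrier is counted from the complex of the two partners, unless something else is named. Also, the bond orders are of Wiberg's kind, in the IAO basis and the charges are IAO charges. The path runs in one stage.

How high is the saddle point? The calculation finds a barrier that comes to 18.9 kcal/mol above the complex of the two partners, in electronic energy at B3LYP-D3(BJ)/def2-SVP in the gas phase. Beside it stands a barrier that comes to 21.1 kcal/mol above the complex of the two partners, in electronic energy at ωB97M-V/def2-TZVP//B3LYP-D3(BJ)/def2-SVP in the gas phase.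

Where does the transition state lie? The transition state is reached at 43% of the stretch of the path in which the bonds change.

How far have the bond changes come at that saddle point? Judged by how far the bond changes have come at the transition state, 32% on average (under 40% early, over 60% late), the transition state is early; the per cent of the stretch says where it lies on the way, which is another measure.

What do C7-C6 and C9-C8 measure in the middle of the stretch? 49% of the way along the stretch of the path in which the bonds change, the electronic energy at B3LYP-D3(BJ)/def2-SVP in the gas phase lies 18.0 kcal/mol above the complex of the two partners; C7-C6 measures 2.17 Å (bond order 0.38), C9-C8 measures 2.01 Å (0.47).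

What do C7-C6 and C9-C8 measure in the last part of that stretch? 97% of the way along that stretch, the energy lies at -28.1 kcal/mol; C7-C6 measures 1.61 Å (bond order 0.94), C9-C8 measures 1.54 Å (0.99). The path goes on beyond the point at 97% of that stretch: the energy there is still 4.9 kcal/mol above the minimum at the product end of the path. The step comes out with a reaction energy that comes to -33.0 kcal/mol between the minima at the two ends of the path, in electronic energy at B3LYP-D3(BJ)/def2-SVP in the gas phase.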